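`C1C[N+:9]([O-:5])=[CH:3]C1.C/[CH:4]=[CH:8]/C(F)(F)F`

A single group separates these two reactions: the substituent on alkene carbon C8 is a trifluoromethyl group in one member and a methoxy group in the other. The trifluoromethyl member is drawn as `C1C[N+:9]([O-:5])=[CH:3]C1.C/[CH:4]=[CH:8]/C(F)(F)F>>C[C@@H:4]1[O:5][N:9]2CCC[C@@H:3]2[C@H:8]1C(F)(F)F`, and the methoxy member as `C1C[N+:9]([O-:5])=[CH:3]C1.CO/[CH:8]=[CH:4]/C>>CO[C@H:8]1[C@@H:3]2CCC[N:9]2[O:5][C@@H:4]1C`. The cyclic partner `C1C[N+:9]([O-:5])=[CH:3]C1` is common to both, with O5 on N9 and N9 double-bonded to C3. Each alkene carries a methyl group on C4. Two bonds form in each reaction, C3-C8 and O5-C4, and a ring of five atoms closes. C8 gains one of these bonds, so the varied group sits directly on a reacting atom, and C4 is its neighbour. How high is the barrier in each member? How far has each new bond come at the transition state? Where does each step end?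

Unless something else is named, an energy here is an electronic energy at ωB97M-V/def2-TZVP on geometries from B3LYP-D3(BJ)/def2-SVP in the gas phase and a barrier is counted from the separated molecules. For the barriers, the calculation finds that from the methoxy member to the trifluoromethyl member the barrier in electronic energy above the separated molecules at ωB97M-V/def2-TZVP//B3LYP-D3(BJ)/def2-SVP in the gas phase goes down by 9.7 kcal/mol, from 19.7 kcal/mol to 10.0 kcal/mol.

In each member, the reacting atoms form a ring of five atoms at the transition state, which is endo with methyl as the reference group. Bond orders are Wiberg bond orders in the IAO basis, at B3LYP-D3(BJ)/def2-SVP. The varied group stands on C8. The bond to examine now is C3-C8. The share of its change in bond order that C3-C8 has made at the transition state of the trifluoromethyl member, 39%, is smaller than that at the transition state of the methoxy member, 47%.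

The next bond to examine is O5-C4, at the neighbouring alkene carbon, along with the balance between the two new bonds. The two members are about the same in the mean share of their change in bond order that the two forming bonds have made, the share of its change in bond order that O5-C4 has made and the synchronicity, all at the transition state. Within the trifluoromethyl member, at the transition state of the trifluoromethyl member, O5-C4 and C3-C8 are about equally far along. Along the path, the transition state is central in both members.

The products are `C[C@@H:4]1[O:5][N:9]2CCC[C@@H:3]2[C@H:8]1C(F)(F)F` and `CO[C@@H:8]1[C@@H:4](C)[O:5][N:9]2CCC[C@@H:3]12`. In each, C3-N9 drops to a single bond and C8-C4 drops to a single bond. For the overall step, the reaction energy in electronic energy between the separate, relaxed molecules of the two sides at ωB97M-V/def2-TZVP//B3LYP-D3(BJ)/def2-SVP in the gas phase for the methoxy member, -30.7 kcal/mol, is higher than that for the trifluoromethyl member, -36.1 kcal/mol. Turning to the barrier once more, the barrier in electronic energy above the separated molecules at B3LYP-D3(BJ)/def2-SVP in the gas phase for the trifluoromethyl member, 4.5 kcal/mol, is lower than that for the methoxy member, 14.7 kcal/mol.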